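What becomes of each atom in this four-membered ring, and what does its barrier look like from one calculation to another?

In `C=[C:1]1[O:9][C:4](=O)[C@@:8]1(C)COC(C)=O>>C=[C:1]=[O:9].CC(=O)OC[C:8](C)=[C:4]=O`, the groups on the reacting atoms can be read straight off the left side: C8 bears a methyl group and an acetoxymethyl group, C1 bears an exocyclic methylene, C4 bears a carbonyl oxygen, and O9 carries nothing beyond its two ring bonds.

The step drawn here, read from left to right, is a [2+2] cycloreversion of a 4-alkylidene beta-lactone to two ketenes.

Take the reactant, `C=[C:1]1[O:9][C:4](=O)[C@@:8]1(C)COC(C)=O`, one neutral molecule, and walk round its ring: C1, O9, C4, C8, and back to C1. Its four bonds are O9-C1, C4-O9, C8-C4 and C8-C1. C8 has four carbon neighbours, namely C1, C4, the methyl carbon and the methylene of the acetoxymethyl group, and it is a stereocentre as drawn. C1 carries no hydrogen: it has its double bond to the exocyclic methylene and single bonds to O9 and C8. C4 is the carbonyl carbon of the ring ester, and O9 links it to C1. The acetoxymethyl group joins C8 through its methylene, the acetate ester lies beyond that methylene, and none of its bonds changes.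

Now the changes. Two ring bonds break, and they lie on opposite sides of the ring: C8-C1 breaks and C4-O9 breaks. The two remaining ring bonds stay, each in a new form: C8-C4 rises to a double bond, and O9-C1 rises to a double bond. The ring is gone, and two molecules stand on the right. In `C=[C:1]=[O:9]`, C1 stands between its methylene and O9, double-bonded to each. In `CC(=O)OC[C:8](C)=[C:4]=O`, C4 is double-bonded to C8 and to its oxygen, and C8 bears the methyl and acetoxymethyl groups and is a stereocentre no longer.

Geometries from B3LYP-D3(BJ)/def2-SVP; on them electronic energies in the gas phase, barriers from the reactant at its lowest located minimum.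

From M06-2X/def2-TZVP to ωB97M-V/def2-TZVP this step's barrier goes from 45.3 kcal/mol to 46.4 kcal/mol: by +1.1 kcal/mol.

That move has a median of +0.5 kcal/mol in its class (55 steps computed alike) and runs from +0.1 kcal/mol to +1.0 kcal/mol in eight of ten: this step lies over the upper end of that span.

The class's median move, +0.5 kcal/mol, is small: what counts on a next step of this class computed alike is the allowance: the barrier at M06-2X/def2-TZVP with the median added came within 0.5 kcal/mol of the barrier at ωB97M-V/def2-TZVP in eight of ten or more of these steps.

This step's own sum, 45.8 kcal/mol, misses its barrier at ωB97M-V/def2-TZVP by 0.6 kcal/mol: more than the allowance; without the median added the miss is 1.1 kcal/mol; this step is one of the 55 steps counted.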